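The sulfide `C[S:3]Cc1cccc(Cl)c1` has a sulfur atom, S3, that carries a methyl group and a benzyl group. The six-membered ring of the benzyl group bears a chlorine atom meta to the methylene. In `C[CH2:5][Br:8]`, the methylene carbon C5 carries a methyl group and the bromine atom Br8, which makes it a primary carbon. The reaction as drawn is `C[S:3]Cc1cccc(Cl)c1.C[CH2:5][Br:8]>>C[S@@+:3](Cc1cccc(Cl)c1)[CH2:5]C.[Br-:8]`. S3-C5 forms and C5-Br8 breaks in the same step. Sulfur has two carbon neighbours on the left and three on the right, where it bears a positive formal charge, and bromine ends as a bromide anion. Two neutral molecules thus give a cation and an anion. The step drawn here, read from left to right, is a bimolecular alkylation of a sulfide by an alkyl halide to a sulfonium salt.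

One would expect sulfur to attack C5 from the back and to push the bromide out. The forecaster reasoned that a soft sulfur should pair well with a soft bromide leaving group at a primary carbon. The forecaster judged that the meta chlorine should make the sulfur lone pairs slightly less available. It expected the chlorine to nudge the barrier up slightly against the unsubstituted sulfide. The forecaster thought that the medium would stabilize the ions of the product side. It reasoned that the sulfonium salt should be only moderately stable against dealkylation by bromide. It expected a mildly negative reaction energy.

For the energies that come next, the level is ωB97M-V/def2-TZVP//B3LYP-D3(BJ)/ma-def2-SVP (with p functions on hydrogen) in a conductor-like polarizable continuum model of acetonitrile and the energies are given in electronic energy, unless something else is named; a barrier is counted from the separated molecules; the geometries were optimised in that medium too. The calculation gives a barrier of 18.3 kcal/mol in electronic energy above the separated molecules at ωB97M-V/def2-TZVP//B3LYP-D3(BJ)/ma-def2-SVP (with p functions on hydrogen) in a conductor-like polarizable continuum model of acetonitrile. As to that height, the blind forecast of 22.0 kcal/mol for the barrier in electronic energy above the separated molecules at ωB97M-V/def2-TZVP//B3LYP-D3(BJ)/ma-def2-SVP (with p functions on hydrogen) in a conductor-like polarizable continuum model of acetonitrile was 3.7 kcal/mol too high.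

The separated molecules are one place to begin the count, and the complex of the two partners is another. From that complex the saddle point stands at a barrier of 23.3 kcal/mol in electronic energy above the complex of the two partners at ωB97M-V/def2-TZVP//B3LYP-D3(BJ)/ma-def2-SVP (with p functions on hydrogen) in a conductor-like polarizable continuum model of acetonitrile. The distance between the two zeros can be read at the level of the geometry as well. Counted from the complex of the two partners the barrier in electronic energy at B3LYP-D3(BJ)/ma-def2-SVP (with p functions on hydrogen) in a conductor-like polarizable continuum model of acetonitrile is 5.9 kcal/mol higher than counted from the separated molecules. One caution: in a basis of this size each partner borrows the other's basis functions once the two are close, which lowers the complex and the transition state by a few kcal/mol against the separated molecules (basis-set superposition).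

The level of theory is the next thing that can be varied, with the structures left as they are. Keeping the structures of the saddle point and of the minima on both sides as B3LYP-D3(BJ)/ma-def2-SVP (with p functions on hydrogen) gave them, the barrier in electronic energy above the separated molecules in a conductor-like polarizable continuum model of acetonitrile is 11.3 kcal/mol at B3LYP-D3(BJ)/ma-def2-SVP (with p functions on hydrogen), 11.9 kcal/mol at B3LYP-D3(BJ)/def2-TZVP, 18.7 kcal/mol at M06-2X/def2-TZVP, 18.7 kcal/mol at ωB97X-D/def2-TZVP and 18.3 kcal/mol at ωB97M-V/def2-TZVP.

The step ends in the sulfonium cation and the bromide anion. The path has a -7.6 kcal/mol reaction energy in electronic energy between the minima at the two ends of the path at ωB97M-V/def2-TZVP//B3LYP-D3(BJ)/ma-def2-SVP (with p functions on hydrogen) in a conductor-like polarizable continuum model of acetonitrile. The same path also has a -7.5 kcal/mol reaction energy in electronic energy between the minima at the two ends of the path at B3LYP-D3(BJ)/ma-def2-SVP (with p functions on hydrogen) in a conductor-like polarizable continuum model of acetonitrile. The step has a -6.3 kcal/mol reaction energy in electronic energy between the separate, relaxed molecules of the two sides at ωB97M-V/def2-TZVP//B3LYP-D3(BJ)/ma-def2-SVP (with p functions on hydrogen) in a conductor-like polarizable continuum model of acetonitrile. The blind forecast of -4.0 kcal/mol for the reaction energy in electronic energy between the separate, relaxed molecules of the two sides at ωB97M-V/def2-TZVP//B3LYP-D3(BJ)/ma-def2-SVP (with p functions on hydrogen) in a conductor-like polarizable continuum model of acetonitrile was 2.3 kcal/mol too high.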